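`C[CH2:6][NH:3][N:9]=[O:1]`

Two bonds at C6 are what we have to deal with: C6-O1 forms and C6-N3 breaks. Let us put the whole change on the board, `C[CH2:6][NH:3][N:9]=[O:1]>>[H]/[N:3]=[N:9]/[O:1][CH2:6]C`. On the left an ethyl group stands on N3 through its methylene carbon C6; N3 also carries a hydrogen and is joined to N9, and N9 is double-bonded to O1. On the right the ethyl group stands on O1 through the same carbon, and the hydrogen is still on N3. In the same step N3-N9 rises to a double bond and N9-O1 drops to a single bond. Read along the chain, C6 leaves one end of the three atoms N3, N9 and O1 and arrives at the other end, and the second carbon of the ethyl group travels with it. In the calculation the transition state has a ring of four atoms, made up of the reacting atoms C6, N3, N9 and O1.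

Let us write down what is open. How high is the climb to that transition state? Where does it lie in the stretch of the path in which the bonds change? Do C6-N3 and C6-O1 change together, or does one go before the other? Does the path pause anywhere on the way? And how do the two ends of the path compare in energy?

Two conventions go in the corner of the board before any value does. What follows is electronic energy at B3LYP-D3(BJ)/def2-SVP in the gas phase wherever nothing else is named, with each barrier counted from the minimum at the reactant end of the path. Alongside that, the bond orders are of Wiberg's kind, in the IAO basis.

We start with the place of the saddle point on the path. The transition state comes at 48% of the stretch of the path in which the bonds change, and judged by how far the bond changes have come, the transition state is central. Around C6 we look at both partners, N3 and O1, and at 48% of the stretch of the path in which the bonds change the electronic energy at B3LYP-D3(BJ)/def2-SVP in the gas phase is 54.0 kcal/mol above the minimum at the reactant end of the path, with C6-O1 at 2.19 Å (bond order 0.36), C6-N3 at 2.23 Å (0.38). For the climb to this saddle point the calculation gives a 54.0 kcal/mol barrier in electronic energy above the minimum at the reactant end of the path at B3LYP-D3(BJ)/def2-SVP in the gas phase. Beside it we write what the calculation also offers, a 57.7 kcal/mol barrier in electronic energy above the minimum at the reactant end of the path at ωB97M-V/def2-TZVP//B3LYP-D3(BJ)/def2-SVP in the gas phase.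

Now the sequence at C6: does one bond move ahead of the other? Along the path C6-N3 changes before C6-O1. Two places on the stretch put figures on this: C6-N3 reaches half of its change at 39% of the stretch of the path in which the bonds change, and C6-O1 reaches half of its change at 57% of that stretch. Does anything interrupt the change? Along the path the bonds change in one stage.

We move on along the path and look at the same two partners of C6 once more. Here, at 96% of the stretch of the path in which the bonds change the electronic energy at B3LYP-D3(BJ)/def2-SVP in the gas phase is 19.4 kcal/mol above the minimum at the reactant end of the path, with C6-O1 at 1.65 Å (bond order 0.81), C6-N3 at 2.50 Å (0.05). The point at 96% of that stretch is not the path's end: its energy stands 10.1 kcal/mol above the minimum at the product end of the path. In the calculation the reaction has a 9.3 kcal/mol reaction energy in electronic energy between the minima at the two ends of the path at B3LYP-D3(BJ)/def2-SVP in the gas phase.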